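One bond has to be made in `COc1cs[c:8]([N:7]=[N+:6]=[N-:4])[n:3]1>>COc1cs[c:8]2[n:7][n:6][n:4][n:3]12`: N3-N4. No bond has to be broken, and no atom enters or leaves, so the two sides are isomers. The reactant `COc1cs[c:8]([N:7]=[N+:6]=[N-:4])[n:3]1` is built on a five-membered ring of one sulfur, one nitrogen and three carbons. The ring nitrogen is N3, and its neighbours in the ring are C8 and the carbon that carries the methoxy group. C8 stands between N3 and the sulfur, and it carries the azide group. That group is a chain of three nitrogens: N7 sits on C8, N6 in the middle bears the formal positive charge, and N4 at the end bears the formal negative charge. Where can the end of the chain go? The ring atoms next to C8 are N3 and the sulfur, and the product `COc1cs[c:8]2[n:7][n:6][n:4][n:3]12` places N4 on N3. That bond closes a second five-membered ring, made of C8, N7, N6, N4 and N3: one carbon and four nitrogens, a tetrazole ring. The two rings of the product share C8-N3, the methoxy group stays on its carbon, and the sulfur stays bonded to C8. N3 has two neighbours in the reactant and three in the product; N4 has one neighbour in the reactant and two in the product. Written with localised bonds, the reactant has a double bond at C8-N3 and a single bond at C8-N7. In the product, written the same way, C8-N3 drops to a single bond and C8-N7 rises to a double bond. No structure was relaxed in a solvent: each number there rests on single points at the gas-phase geometries and is set against the gas phase; energies are electronic, at B3LYP-D3(BJ)/def2-SVP, the barrier counted from the minimum at the reactant end of the path; 0.5 kcal/mol or less counts as about the same. The calculation assigns this ring closure a barrier of 25.9 kcal/mol in the gas phase. For acetonitrile, the conductor-like model lowers the barrier by 0.9 kcal/mol; SMD lowers it by 1.7 kcal/mol. For toluene, the conductor-like model lowers the barrier by 0.5 kcal/mol; SMD lowers it by 1.2 kcal/mol: the first counts as about the same as in the gas phase. Between the two solvents in the conductor-like model the barrier differs by 0.4 kcal/mol, which counts as about the same. Charges are IAO charges. The labelled atoms are the three azide nitrogens N7, N6 and N4, the ring nitrogen N3 and the ring carbon C8 that joins the chain to N3; at them N3-N4 forms, and C8-N7, C8-N3 and N7-N6 change their bond order as written with localised bonds, while N6-N4, double on both sides when written that way, changes only in its computed order. The labelled atoms bear 0.39 e less charge, whatever its sign, at the transition state than at the reactant end of the path. Take 100 steps computed alike whose labelled atoms bear over 0.10 e less charge, signs aside, at the transition state: acetonitrile in the conductor-like model lowers the barrier in 31 of them, leaves it about the same in 36 and raises it in 33; this step is among the 31 with the lower barrier; in SMD acetonitrile lowers this step's barrier.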